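The question is how high the barrier of the step `c1ccc([C:7]2=[N:1][C@H:2](c3ccccc3)[CH2:8]2)cc1>>c1ccc([C:7](/[N:1]=[CH:2]/c2ccccc2)=[CH2:8])cc1` stands at the level of the geometries, and what three further levels give for the same saddle point.

C8-C2 has to be broken, and no new link has to be made between atoms that stand apart in the reactant. The reactant is a four-membered ring of C7, N1, C2 and C8, with a phenyl ring on C7 and another on C2; C8 is a methylene carbon. Once C8-C2 is gone, the ring has become an open chain with C8 at one end and C2 at the other. Along that chain, C8-C7 rises to a double bond, N1-C2 rises to a double bond, and C7-N1 drops to a single bond.

As drawn, from left to right, this step is a four-electron ring opening of a 1-azetine.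

The saddle point and the minima on both sides were optimised at B3LYP-D3(BJ)/def2-SVP, and each other level named here is a single point on those geometries. How high does the saddle point stand, and what energy separates the two ends of the step?

Barriers are counted from the reactant at its lowest located minimum; unless something else is named they are given in electronic energy, in the gas phase, at B3LYP-D3(BJ)/def2-SVP. The ring opening meets a barrier of 26.8 kcal/mol in electronic energy above the reactant at its lowest located minimum at B3LYP-D3(BJ)/def2-SVP in the gas phase. From end to end, the calculation has a -8.3 kcal/mol reaction energy in electronic energy between the separate, relaxed molecules of the two sides at B3LYP-D3(BJ)/def2-SVP in the gas phase.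

What do the single points give? Start with the set that keeps the basis set of the geometries. The saddle point now stands at a barrier of 30.1 kcal/mol in electronic energy above the reactant at its lowest located minimum at PBE0-D3(BJ)/def2-SVP//B3LYP-D3(BJ)/def2-SVP in the gas phase. For the two ends, these single points yield a -2.7 kcal/mol reaction energy in electronic energy between the separate, relaxed molecules of the two sides at PBE0-D3(BJ)/def2-SVP//B3LYP-D3(BJ)/def2-SVP in the gas phase. In electronic energy in the gas phase, the change from B3LYP-D3(BJ)/def2-SVP to PBE0-D3(BJ)/def2-SVP//B3LYP-D3(BJ)/def2-SVP raises the barrier, counted from the reactant at its lowest located minimum, by 3.3 kcal/mol.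

Next comes a set with another functional and another basis set. Breaking the ring here means passing a barrier of 30.2 kcal/mol in electronic energy above the reactant at its lowest located minimum at M06-2X/6-311+G(d,p)//B3LYP-D3(BJ)/def2-SVP in the gas phase. The two ends are separated by a -4.2 kcal/mol reaction energy in electronic energy between the separate, relaxed molecules of the two sides at M06-2X/6-311+G(d,p)//B3LYP-D3(BJ)/def2-SVP in the gas phase. In electronic energy in the gas phase, the change from B3LYP-D3(BJ)/def2-SVP to M06-2X/6-311+G(d,p)//B3LYP-D3(BJ)/def2-SVP raises the barrier, counted from the reactant at its lowest located minimum, by 3.4 kcal/mol.

One further set remains, again with a different functional and basis set. The single point on the saddle point yields a barrier of 30.9 kcal/mol in electronic energy above the reactant at its lowest located minimum at ωB97M-V/def2-TZVP//B3LYP-D3(BJ)/def2-SVP in the gas phase. The single points on the two minima yield a -2.9 kcal/mol reaction energy in electronic energy between the separate, relaxed molecules of the two sides at ωB97M-V/def2-TZVP//B3LYP-D3(BJ)/def2-SVP in the gas phase. In electronic energy in the gas phase, the change from B3LYP-D3(BJ)/def2-SVP to ωB97M-V/def2-TZVP//B3LYP-D3(BJ)/def2-SVP raises the barrier, counted from the reactant at its lowest located minimum, by 4.1 kcal/mol.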